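`CC(=O)[N-:5][N+:7](C)=[CH2:4].COB(OC)[C:2]#[CH:1]`

C4-C1, N5-C2, C4-N7 and C1-C2 are the bonds to watch in `CC(=O)[N-:5][N+:7](C)=[CH2:4].COB(OC)[C:2]#[CH:1]>>COB(OC)[C:2]1=[CH:1][CH2:4][N:7](C)[N:5]1C(C)=O`.

The step drawn here, read from left to right, is a 1,3-dipolar cycloaddition of an azomethine imine to an alkyne.

What are the two molecules? The azomethine imine `[CH2:4]=[N+:7](C)[N-:5]C(C)=O` has the reacting chain C4, N7, N5. C4 is a methylene end, double-bonded to N7. N7 carries a methyl group and a formal positive charge. N5 carries a formal negative charge and an acetyl group. The alkyne `[CH:1]#[C:2]B(OC)OC` has the triple bond C1-C2. C1 is the terminal carbon and bears a hydrogen, and C2 bears a boron atom with two methoxy groups.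

Which bonds change? C4-C1 forms between the methylene end and the hydrogen-bearing carbon of the alkyne. N5-C2 forms between the negatively charged nitrogen and the boron-bearing carbon. C4-N7 drops to a single bond. C1-C2, drawn triple in the alkyne, is drawn double in the product.

What is new in `COB(OC)[C:2]1=[CH:1][CH2:4][N:7](C)[N:5]1C(C)=O`? N5 and N7 carry no formal charge there. The new ring has five atoms, N5, C2, C1, C4 and N7, and C2 bears the boron atom beside N5.

B3LYP-D3(BJ)/def2-SVP, gas phase, for energies, geometries and harmonic frequencies alike; in this class two molecules meet at the saddle point, and both barriers count from the separated molecules. To the electronic barrier is added the change in zero-point energy, the energy that a molecule's vibrations keep even at absolute zero. For this step the calculation gives 2.1 kcal/mol in electronic energy and 3.2 kcal/mol with zero-point energy: its correction is +1.1 kcal/mol. 392 of this class's steps give a median correction of +1.0 kcal/mol; their middle four fifths span +0.7 kcal/mol to +1.4 kcal/mol; the step told here lies inside that range. Add 1.0 kcal/mol to a further step's electronic barrier to estimate its barrier with zero-point energy; of the class's counted steps at least four in five lay within the margin, 0.4 kcal/mol. Checked on this step itself: 3.1 kcal/mol from the rule, 3.2 kcal/mol from the calculation, a distance of 0.1 kcal/mol, inside the margin. This step's electronic barrier is better taken from ωB97M-V/def2-TZVP, which on the same geometries gives 9.5 kcal/mol.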